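`COc1ccc([N+:4](=[CH2:7])[CH-:10]/[CH:5]=[CH:8]\[CH3:1])cc1`

Note to self, so that I stop quoting one number as the barrier. N4 carries three groups: the aryl ring with its methoxy group para to nitrogen, the methylene carbon C7, drawn with a double bond to N4, and C10, the carbon with the formal negative charge. N4 has the formal positive charge. C10 is joined to C5, C5 has a double bond to C8, and C8 bears the methyl carbon C1, which holds H1. The change as drawn: `COc1ccc([N+:4](=[CH2:7])[CH-:10]/[CH:5]=[CH:8]\[CH3:1])cc1>>COc1ccc([N:4]([CH3:7])/[CH:10]=[CH:5]\[CH:8]=[CH2:1])cc1`

The step drawn here, read from left to right, is a [1,6] shift of hydrogen from a methyl group, cis to the dipole on the far carbon of the vinyl group, to the methylene end of a vinyl azomethine ylide, giving an N-methyl-1-aminodiene.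

Reading the two sides, H1-C1 breaks and H1-C7 forms, so C7 becomes a methyl group on N4. C1-C8 rises to a double bond, and C5-C10 rises to a double bond. C8-C5 drops to a single bond, and N4-C7 drops to a single bond. The product carries no formal charges.

How high is the saddle point above the reactant? What becomes of that height on the way from bare electronic energy through zero-point energy and enthalpy to free energy? Do the treatment of low modes and the standard state move it? And where does the step end?

Here the level is ωB97M-V/def2-TZVP//B3LYP-D3(BJ)/def2-SVP in the gas phase, energies are told in electronic energy and a barrier is measured from the reactant at its lowest located minimum, save where something else is named. The calculation puts the step at a 7.7 kcal/mol barrier in electronic energy above the reactant at its lowest located minimum at ωB97M-V/def2-TZVP//B3LYP-D3(BJ)/def2-SVP in the gas phase.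

Now the kinds of energy, one at a time. With zero-point energy included, the computed step has a 6.3 kcal/mol barrier in electronic energy with zero-point energy above the reactant at its lowest located minimum at ωB97M-V/def2-TZVP//B3LYP-D3(BJ)/def2-SVP in the gas phase. The barrier, counted from the reactant at its lowest located minimum, falls by 1.4 kcal/mol when electronic energy with zero-point energy takes the place of electronic energy at B3LYP-D3(BJ)/def2-SVP in the gas phase.

Enthalpy is the next kind, and for it the step has a 5.3 kcal/mol barrier in enthalpy above the reactant at its lowest located minimum at ωB97M-V/def2-TZVP//B3LYP-D3(BJ)/def2-SVP in the gas phase. The barrier, counted from the reactant at its lowest located minimum, falls by 2.4 kcal/mol when enthalpy takes the place of electronic energy at B3LYP-D3(BJ)/def2-SVP in the gas phase.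

Free energy comes next, with harmonic modes throughout: the step has a 7.8 kcal/mol barrier in free energy (harmonic, 1 atm) above the reactant at its lowest located minimum at ωB97M-V/def2-TZVP//B3LYP-D3(BJ)/def2-SVP in the gas phase. The barrier, counted from the reactant at its lowest located minimum, moves by 0.1 kcal/mol when free energy (harmonic, 1 atm) takes the place of electronic energy at B3LYP-D3(BJ)/def2-SVP in the gas phase: the two values count as about the same. Handling the low modes after Grimme gives a 7.5 kcal/mol barrier in free energy (low modes after Grimme, 1 atm) above the reactant at its lowest located minimum at ωB97M-V/def2-TZVP//B3LYP-D3(BJ)/def2-SVP in the gas phase.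

The standard state of a free energy is the reference concentration at which each dissolved species is taken to stand. Switching to that reference, the harmonic treatment gives a 7.8 kcal/mol barrier in free energy (harmonic, 1 M) above the reactant at its lowest located minimum at ωB97M-V/def2-TZVP//B3LYP-D3(BJ)/def2-SVP in the gas phase. The Grimme treatment of low modes gives a 7.5 kcal/mol barrier in free energy (low modes after Grimme, 1 M) above the reactant at its lowest located minimum at ωB97M-V/def2-TZVP//B3LYP-D3(BJ)/def2-SVP in the gas phase.

The step has a reaction energy that comes to -27.8 kcal/mol in electronic energy between the minima at the two ends of the path at ωB97M-V/def2-TZVP//B3LYP-D3(BJ)/def2-SVP in the gas phase. It has a reaction energy that comes to -24.0 kcal/mol in electronic energy between the minima at the two ends of the path at B3LYP-D3(BJ)/def2-SVP in the gas phase.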